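The azide `COC[N:9]=[N+:7]=[N-:5]` carries a methoxymethyl group on N9, the nitrogen at one end of its chain of three nitrogens. N7 stands in the middle of that chain, and N5 at its open end carries no group at all. The alkyne `Brc1ccc([C:2]#[CH:8])cc1` carries a bromophenyl ring on C2, while C8 at the other end of the triple bond bears a hydrogen. Each partner thus has one end with a group on it and one end without.

What can the two do with each other? Each end of the azide chain has to find one end of the triple bond, and a ring of five atoms closes through the three nitrogens and the two alkyne carbons. There are two ways to join these ends, and both start from the same pair of molecules. The reaction as drawn, `COC[N:9]=[N+:7]=[N-:5].Brc1ccc([C:2]#[CH:8])cc1>>COC[n:9]1[n:7][n:5][cH:8][c:2]1-c1ccc(Br)cc1`, shows the first: N9-C2 forms and N5-C8 forms. In its product, `COC[n:9]1[n:7][n:5][cH:8][c:2]1-c1ccc(Br)cc1`, the carbon with the bromophenyl ring is bonded to the nitrogen with the methoxymethyl group, and this is the substituted carbon at substituted nitrogen path. The second way joins the ends crosswise: N9-C8 forms and N5-C2 forms. In its product, `COC[n:9]1[cH:8][c:2](-c2ccc(Br)cc2)[n:5][n:7]1`, the carbon with the bromophenyl ring is bonded to N5, and this is the substituted carbon at terminal nitrogen path.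

Which of the two should have the lower barrier? The forecaster reasoned that the methoxymethyl group would make N9 the nucleophilic end of the azide and leave N5 the electrophilic end. It thought that the bromophenyl ring would polarize the triple bond, with C8 as the nucleophilic end and C2 as the electrophilic one. The forecaster judged that the azide's filled orbital acting on the alkyne's empty orbital would dominate, and that the larger lobe of that empty orbital would lie on C8. That pairing should slightly favour N9-C8. The forecaster pictured the methoxymethyl group and the bromophenyl ring brought into the same corner of the forming ring when N9-C2 forms, and it expected the two groups to lie on opposite sides when N9-C8 forms. The forecaster expected that the substituted carbon at terminal nitrogen path would have the lower barrier, and that the gap would be the sum of the two effects.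

The setting, unless another is named: electronic energy, ωB97M-V/def2-TZVP//B3LYP-D3(BJ)/def2-SVP, the gas phase, with a barrier measured from the separated molecules. On the order of the two paths, the blind forecast that the substituted carbon at terminal nitrogen path would have the lower barrier does not hold: the barrier in electronic energy above the separated molecules at ωB97M-V/def2-TZVP//B3LYP-D3(BJ)/def2-SVP in the gas phase on the substituted carbon at terminal nitrogen path, 19.9 kcal/mol, is higher than that on the substituted carbon at substituted nitrogen path, 17.8 kcal/mol. The blind forecast of 1.5 kcal/mol for the gap by which the substituted carbon at terminal nitrogen path would lie below the other, both barriers taken in electronic energy above the separated molecules at ωB97M-V/def2-TZVP//B3LYP-D3(BJ)/def2-SVP in the gas phase, came out 3.6 kcal/mol too large.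

What do the two saddle points look like? On each path the reacting atoms form a ring of five atoms at the transition state. By bond order is meant the Wiberg bond order in the IAO basis, at B3LYP-D3(BJ)/def2-SVP. Take the path that joins N9 to C2 and N5 to C8: here N9-C2 at the transition state of the substituted carbon at substituted nitrogen path, 2.24 Å, is longer than N5-C8, 2.12 Å. At the transition state of the substituted carbon at substituted nitrogen path, N5-C8 and N9-C2 are about equally far along.

The crosswise path is the next to look at. There the pairs of atoms are N9 with C8 and N5 with C2, and N9-C8 at the transition state of the substituted carbon at terminal nitrogen path, 2.14 Å, is shorter than N5-C2, 2.27 Å. At the transition state of the substituted carbon at terminal nitrogen path, N9-C8 and N5-C2 are about equally far along.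

How do the two barriers stand against each other? In the calculation, the barrier in electronic energy above the separated molecules at ωB97M-V/def2-TZVP//B3LYP-D3(BJ)/def2-SVP in the gas phase of the substituted carbon at terminal nitrogen path lies 2.1 kcal/mol above that of the substituted carbon at substituted nitrogen path. The substituted carbon at substituted nitrogen path is favoured over the substituted carbon at terminal nitrogen path, of the paths computed.

What of the two products at the far end of each path? The reaction energy in electronic energy between the separate, relaxed molecules of the two sides at ωB97M-V/def2-TZVP//B3LYP-D3(BJ)/def2-SVP in the gas phase on the substituted carbon at substituted nitrogen path, -74.7 kcal/mol, and that on the substituted carbon at terminal nitrogen path, -75.3 kcal/mol, are about the same.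

And how far along the way do the two saddle points stand? The transition state is early in both paths. Set side by side, the two paths are about the same in the mean share of their change in bond order that the two forming bonds have made and the synchronicity, all at the transition state.

One further pair of barriers stands beside these. Here the barrier in electronic energy above the separated molecules at B3LYP-D3(BJ)/def2-SVP in the gas phase on the substituted carbon at terminal nitrogen path, 14.3 kcal/mol, is higher than that on the substituted carbon at substituted nitrogen path, 12.0 kcal/mol.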